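I begin with the drawing: `C[c:4]1nc[cH:8][n:2][n:5]1.Cl[C:3]#[CH:6]>>C[c:4]1nc[cH:8][c:3](Cl)[cH:6]1.[N:2]#[N:5]`. The ring on the left has six atoms, three of them nitrogen. A methyl group sits on C4, and N5 is bonded to C4. C8 carries a hydrogen, and N2 is bonded to C8. N2 and N5 are bonded to each other. The alkyne `[CH:6]#[C:3]Cl` has two different ends: chlorine sits on C3, hydrogen on C6.

Now I read off the changes. C4-C6 forms, so the carbon with the methyl group meets the hydrogen end of the alkyne. C8-C3 forms, so the chlorine end meets the ring carbon that carries hydrogen. C4-N5 breaks and N2-C8 breaks, and N2 and N5 leave as `N#N`. The other product is `Cc1cc(Cl)ccn1`.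

I name the step before I ask anything about it. The step drawn here, read from left to right, is a Diels-Alder reaction of a triazine or pyridazine with an alkyne in which dinitrogen leaves in the same kinetic step. From the saddle point the path followed at this level leads down to the aromatic ring and dinitrogen and passes the bicyclic adduct's geometry without stopping at a minimum.

One saddle point, then. How high is it? What happens to that figure when I change the kind of energy? What happens when I change the level? I need a convention to start from: the setting, unless another is named: electronic energy, ωB97M-V/def2-TZVP//B3LYP-D3(BJ)/def2-SVP, the gas phase, with a barrier measured from the separated molecules. On that footing the calculation gives a 24.8 kcal/mol barrier in electronic energy above the separated molecules at ωB97M-V/def2-TZVP//B3LYP-D3(BJ)/def2-SVP in the gas phase.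

I take the kinds of energy one at a time. Zero-point energy comes next, and here I get a 25.6 kcal/mol barrier in electronic energy with zero-point energy above the separated molecules at ωB97M-V/def2-TZVP//B3LYP-D3(BJ)/def2-SVP in the gas phase. The next stop is a 24.7 kcal/mol barrier in enthalpy above the separated molecules at ωB97M-V/def2-TZVP//B3LYP-D3(BJ)/def2-SVP in the gas phase. Free energy brings a 37.5 kcal/mol barrier in free energy (harmonic, 1 atm) above the separated molecules at ωB97M-V/def2-TZVP//B3LYP-D3(BJ)/def2-SVP in the gas phase. I note the shift on the geometry's own level as well: going from electronic energy to free energy (harmonic, 1 atm) at B3LYP-D3(BJ)/def2-SVP in the gas phase raises the barrier, counted from the separated molecules, by 12.7 kcal/mol. Now I switch the treatment of the low modes and arrive at a 37.4 kcal/mol barrier in free energy (low modes after Grimme, 1 atm) above the separated molecules at ωB97M-V/def2-TZVP//B3LYP-D3(BJ)/def2-SVP in the gas phase.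

One term remains. The standard state of a free energy for dissolved molecules is the fixed concentration at which each species is taken to be present. With that reference the harmonic treatment comes to a 35.6 kcal/mol barrier in free energy (harmonic, 1 M) above the separated molecules at ωB97M-V/def2-TZVP//B3LYP-D3(BJ)/def2-SVP in the gas phase. The low-mode treatment on the same reference comes to a 35.5 kcal/mol barrier in free energy (low modes after Grimme, 1 M) above the separated molecules at ωB97M-V/def2-TZVP//B3LYP-D3(BJ)/def2-SVP in the gas phase.

Next I keep the geometries and change the level. With the saddle point and the minima on both sides kept as optimised at B3LYP-D3(BJ)/def2-SVP, the barrier in electronic energy above the separated molecules in the gas phase comes to 21.2 kcal/mol at B3LYP-D3(BJ)/def2-SVP, 18.7 kcal/mol at PBE0-D3(BJ)/def2-SVP, 28.0 kcal/mol at ωB97X-D/def2-TZVP and 24.8 kcal/mol at ωB97M-V/def2-TZVP. I set two of these against the geometry's own level. From B3LYP-D3(BJ)/def2-SVP to PBE0-D3(BJ)/def2-SVP//B3LYP-D3(BJ)/def2-SVP the barrier, counted from the separated molecules, falls by 2.5 kcal/mol; both barriers are in electronic energy in the gas phase. From B3LYP-D3(BJ)/def2-SVP to ωB97X-D/def2-TZVP//B3LYP-D3(BJ)/def2-SVP the barrier, counted from the separated molecules, rises by 6.8 kcal/mol; both barriers are in electronic energy in the gas phase.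

Where does the step lead? The calculation finds a -106.1 kcal/mol reaction energy in electronic energy between the minima at the two ends of the path at ωB97M-V/def2-TZVP//B3LYP-D3(BJ)/def2-SVP in the gas phase. It also finds a -103.2 kcal/mol reaction energy in electronic energy between the minima at the two ends of the path at B3LYP-D3(BJ)/def2-SVP in the gas phase.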